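Frontier orbitals are my way into this step, `COC(=O)[CH:2]=[N+:6]=[N-:9].C/[N:8]=[CH:5]/CC(F)(F)F>>COC(=O)[C@H:2]1[N:6]=[N:9][N:8](C)[C@@H:5]1CC(F)(F)F`, where partner A is `COC(=O)[CH:2]=[N+:6]=[N-:9]`, which bears C2, N6 and N9, and partner B is `C/[N:8]=[CH:5]/CC(F)(F)F`, which bears C5 and N8. Partner A brings the HOMO of partner A at -6.8 eV at B3LYP-D3(BJ)/def2-SVP and the LUMO of partner A at -2.0 eV at B3LYP-D3(BJ)/def2-SVP. Partner B brings the HOMO of partner B at -7.2 eV at B3LYP-D3(BJ)/def2-SVP and the LUMO of partner B at -0.5 eV at B3LYP-D3(BJ)/def2-SVP. Which filled orbital faces which empty one across the smaller gap? The gap from the HOMO of partner A to the LUMO of partner B at B3LYP-D3(BJ)/def2-SVP, 6.3 eV, is larger than the gap from the HOMO of partner B to the LUMO of partner A at B3LYP-D3(BJ)/def2-SVP, 5.2 eV.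

As drawn, from left to right, this step is a 1,3-dipolar cycloaddition of a diazo compound to an imine.

Now the drawing. Two bonds form, C2-C5 and N9-N8, and the atoms C2, N6, N9, N8 and C5 end up in one ring of five atoms. C2-N6 drops to a single bond, and C5-N8 drops to a single bond. The ester group sits on C2, a methyl group sits on N8, and C5 carries a methylene group that ends in a trifluoromethyl group. That leaves plain questions for anyone planning this ring closure. What do the two new bonds look like at the saddle point? Where does that point lie between the two ends? Which way does charge move, what does each partner pay to get into shape, and how high is the climb?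

The optimised saddle point has C2-C5 at 2.07 Å and N9-N8 at 2.08 Å at the transition state. The finished ring has a C2-C5 distance of 1.55 Å at the product end of the path and an N9-N8 distance of 1.36 Å. By bond order is meant the Wiberg bond order in the IAO basis, by charge the IAO charge, at B3LYP-D3(BJ)/def2-SVP. How far has each new bond come? C2-C5 has made 47% of its change in bond order at the transition state, and N9-N8 has made 32% of its change in bond order. Taken as a pair, the two forming bonds have made 40% of their change in bond order on average, and this is an early transition state. The two carbon-nitrogen double bonds of the drawing show a C2-N6 bond order of 1.15 at the transition state and a C5-N8 bond order of 1.48. The path has a single stage.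

And the charge? Partner A has given up 0.09 e of charge at the transition state, and partner B has taken up 0.09 e of charge at the transition state.

Now the energy. Barriers are counted from the complex of the two partners; unless something else is named they are given in electronic energy, in the gas phase, at ωB97M-V/def2-TZVP//B3LYP-D3(BJ)/def2-SVP. The calculation gives a barrier of 29.6 kcal/mol in electronic energy above the complex of the two partners at ωB97M-V/def2-TZVP//B3LYP-D3(BJ)/def2-SVP in the gas phase. What is the price of getting each partner into shape? The electronic distortion energy of partner A at B3LYP-D3(BJ)/def2-SVP in the gas phase, 28.3 kcal/mol, is larger than that of partner B, 12.3 kcal/mol. Once in shape, the two partners meet with an electronic interaction energy of -20.9 kcal/mol between the two distorted partners at the transition state at B3LYP-D3(BJ)/def2-SVP in the gas phase. Where does the step end? The path closes with a reaction energy of -14.2 kcal/mol in electronic energy between the minima at the two ends of the path at ωB97M-V/def2-TZVP//B3LYP-D3(BJ)/def2-SVP in the gas phase.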